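`COC(=O)c1ccc[c:2]([O:7]/[C:8](C)=[N:3]/C)c1>>COC(=O)c1ccc[c:2]([N:3](C)[C:8](C)=[O:7])c1`

`C/[N:3]=[C:8](\C)[O:7][c:2]1cccc(C(=O)C(F)(F)F)c1>>C[N:3]([C:8](C)=[O:7])[c:2]1cccc(C(=O)C(F)(F)F)c1`

The two reactions drawn here belong to one class: read from left to right, each is a Chapman rearrangement.

The single change between the two structures lies on the benzene ring: the methoxycarbonyl member carries a methoxycarbonyl group at the ring position where the trifluoroacetyl member carries a trifluoroacetyl group. Every other atom is drawn alike in the two reactions. Each reactant is an aryl imidate. Its ring carbon C2 is bonded to the oxygen O7, and O7 is bonded to C8. This carbon bears a methyl group and is double-bonded to N3, which bears a methyl group of its own. The chain of C2, O7, C8 and N3 holds all the reacting atoms. In both reactions, the new bond C2-N3 forms and C2-O7 breaks, which transfers the aryl ring from oxygen to nitrogen. Within the chain, O7-C8 rises to a double bond and C8-N3 drops to a single bond. The changed group stands neither on an atom that gains or loses a bond nor next to one. It sits further off, meta to C2, on a ring carbon separated from C2 by one unsubstituted ring carbon. Each product is a tertiary amide: N3 is bonded to its methyl group, to the ring at C2 and to C8, and C8 bears its methyl group and the doubly bonded O7. The methoxycarbonyl or trifluoroacetyl group keeps its ring position in the product.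

Every barrier below is an electronic energy in the gas phase; the energies at both levels rest on the geometries optimised at B3LYP-D3(BJ)/def2-SVP; gaps of 1.0 kcal/mol or less are left uncalled; the zero of both barriers is the reactant at its lowest located minimum. At M06-2X/def2-TZVP, the methoxycarbonyl member has a barrier of 43.1 kcal/mol and the trifluoroacetyl member one of 40.7 kcal/mol: the two lie 2.4 kcal/mol apart, and the trifluoroacetyl member has the lower barrier. The methoxycarbonyl member comes to a barrier of 40.4 kcal/mol at ωB97M-V/def2-TZVP, the trifluoroacetyl member to one of 38.1 kcal/mol: the two lie 2.3 kcal/mol apart, and the trifluoroacetyl member has the lower barrier. Between M06-2X/def2-TZVP and ωB97M-V/def2-TZVP the two barriers move by -2.7 kcal/mol (the methoxycarbonyl member) and -2.6 kcal/mol (the trifluoroacetyl member); taken as the trifluoroacetyl member's barrier less the methoxycarbonyl member's, the gap is -2.4 kcal/mol at M06-2X/def2-TZVP and -2.3 kcal/mol at ωB97M-V/def2-TZVP, a move of 0.1 kcal/mol. Across 178 counted pairs of 132 reactions in this class, a barrier's move has a median size of 3.0 kcal/mol, a gap's move one of 0.3 kcal/mol, and eight of ten gaps move by no more than 0.5 kcal/mol; the order that is called at M06-2X/def2-TZVP, in 97 pairs, stands at ωB97M-V/def2-TZVP in 88, is turned round in none and is too close to call in 9; this pair is one of those counted. Where a further pair of the class comes in, take the gap at M06-2X/def2-TZVP as the estimate of the gap at ωB97M-V/def2-TZVP, usually to within 0.5 kcal/mol; against a gap's 0.3 kcal/mol, a barrier's own median move is 3.0 kcal/mol: twice as much or more; what is counted is what the change of level does to a pair's gap, not the error of either level. This pair's own move of the gap, 0.1 kcal/mol, lies within the 0.5 kcal/mol that covers eight cases of ten; the pair's order holds: the trifluoroacetyl member has the lower barrier at M06-2X/def2-TZVP and at ωB97M-V/def2-TZVP.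

How often such an estimate holds was counted on some computed cases of the class; for further cases it may hold less often.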